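The forecaster could see the two structures and the bonds that change, and it could see no number of the calculation: no energy, no length, no charge. The reaction reads `CN(C)C(=O)[C:7](=[O:5])[CH2:6][SiH:8](C)C>>CN(C)C(=O)[C:7]([O:5][SiH:8](C)C)=[CH2:6]`. The step drawn here, read from left to right, is a 1,3-shift of a silyl group from carbon to oxygen. In the reactant, Si8 carries a hydrogen and two methyl groups and is bonded to the methylene carbon C6. C6 is bonded to the ketone carbon C7, which bears O5 and the dimethylamide carbonyl group. Across the step the Si8-O5 bond forms and the Si8-C6 bond breaks, while C6-C7 gains double-bond character and C7-O5 drops to a single bond. Nothing leaves and nothing adds: the atoms of one molecule rearrange.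

The forecaster reasoned that silicon could expand its coordination and bridge C6 and O5 at the transition state. It reasoned that the amide carbonyl on C7 would polarize the ketone and make O5 a willing acceptor, which is probably mistaken, since that electron-withdrawing group should make O5 less nucleophilic toward silicon. The forecaster thought that the amide would also stabilize the developing enolate-like character of the carbon framework. Against this, the ring angles at silicon and at C7 should be forced below their preferred values. The forecaster judged that the strong silicon-carbon bond would be costly to break. Silicon hypervalency and the supposed polar push from the amide should still hold the barrier beneath that of an all-hydrocarbon shift. Both partial bonds should be appreciably stretched beyond their normal lengths at the transition state. The forecaster reasoned that the strong silicon-oxygen bond should make the product downhill and that the cyclic arrangement should hold back bond formation. The transition state was therefore expected to stand midway along the path.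

What follows is free energy (harmonic, 1 atm) at ωB97M-V/def2-TZVP on geometries from B3LYP-D3(BJ)/def2-SVP in the gas phase wherever nothing else is named, with each barrier counted from the minimum at the reactant end of the path. What does the path look like? The path has a single stage, and its saddle point has a single imaginary frequency of 441i cm-1. How high is the climb to that saddle point? With the saddle point and the minima on both sides kept as optimised at B3LYP-D3(BJ)/def2-SVP, the barrier in free energy (harmonic, 1 atm) above the minimum at the reactant end of the path in the gas phase comes to 37.1 kcal/mol at B3LYP-D3(BJ)/def2-SVP, 34.4 kcal/mol at M06-2X/def2-TZVP, 38.4 kcal/mol at ωB97X-D/def2-SVP, 36.0 kcal/mol at ωB97X-D/def2-TZVP and 33.5 kcal/mol at ωB97M-V/def2-TZVP. The blind forecast of 30.0 kcal/mol for the barrier in free energy (harmonic, 1 atm) above the minimum at the reactant end of the path at ωB97M-V/def2-TZVP//B3LYP-D3(BJ)/def2-SVP in the gas phase came out 3.5 kcal/mol too low. The whole step comes with a reaction energy of -8.2 kcal/mol in free energy (harmonic, 1 atm) between the minima at the two ends of the path at ωB97M-V/def2-TZVP//B3LYP-D3(BJ)/def2-SVP in the gas phase.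

Now the geometry, beginning with the bond that silicon gives up. The reactant minimum has Si8-C6 measuring 1.93 Å at the reactant end of the path, and the saddle point has Si8-C6 measuring 2.28 Å at the transition state. The forecast of 2.30 Å for Si8-C6 came out 0.02 Å too long, which counts as a hit. What about the bond on the oxygen side? The same saddle point has Si8-O5 measuring 2.01 Å. The forecast of 1.95 Å for Si8-O5 came out 0.06 Å too short, which counts as a hit. The optimised product has Si8-O5 measuring 1.70 Å at the product end of the path. The motion across the saddle point can be read from the imaginary mode, where Si8-C6 makes up 67% of the stretching of the two forming and breaking bonds in the imaginary mode.

Lengths alone leave open how much bonding remains at the saddle point, and for that the electron distribution is needed. The bond orders are of Wiberg's kind, in the IAO basis and the charges are IAO charges, at B3LYP-D3(BJ)/def2-SVP. The two bonds at silicon have a bond order of 0.40 for Si8-O5 at the transition state and a bond order of 0.36 for Si8-C6. Inside the chain of C6, C7 and O5 the calculation has a bond order of 1.39 for C6-C7 and a bond order of 1.36 for C7-O5.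

What happens to the charges on the three atoms involved? For the migrating silicon the calculation has 0.98 e on Si8 at the reactant end of the path beside 1.06 e on Si8 at the transition state. The pair for the carbon is -0.56 e on C6 at the reactant end of the path and -0.50 e on C6 at the transition state. The pair for the oxygen is -0.41 e on O5 at the reactant end of the path and -0.51 e on O5 at the transition state.

How far have the two bonds at silicon come? Si8-O5 stands at 51% of its change in bond order, and Si8-C6 stands at 55% of its change in bond order. The two forming and breaking bonds have made 53% of their change in bond order on average. Si8-C6 and Si8-O5 are about equally far along at the transition state. The blind forecast that the transition state would be central holds: the transition state is central.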